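`CCOC(=O)C[S:7]C.CC(=O)[CH2:4][Br:6]`

Read the drawing from the sulfur outward. S7 carries a methyl group and a methylene group, and that methylene is joined to the carbonyl carbon of an ethyl ester. In the other reactant, C4 is a methylene carbon that bears Br6 and is joined to a ketone carbonyl, and that carbonyl carbon also carries a methyl group. The reaction as drawn is `CCOC(=O)C[S:7]C.CC(=O)[CH2:4][Br:6]>>CCOC(=O)C[S@+:7](C)[CH2:4]C(C)=O.[Br-:6]`. As drawn, from left to right, this step is a bimolecular alkylation of a sulfide by an alkyl halide to a sulfonium salt. Two bonds change: S7-C4 forms and C4-Br6 breaks. The drawn product has three carbons on S7, a formal positive charge there, and Br6 as a bromide anion.

From these structures one would expect the sulfur to attack C4 from the side opposite the bromine. The forecaster reasoned that both bonds would change in the same motion. It reasoned that a single transition state would carry the path, with no intermediate on the way. The forecaster judged that this transition state should sit roughly midway between the two ends. It argued that the surrounding medium would keep the transition state from being late, and it argued that the carbonyl group would keep it from being early. The forecaster thought that the carbonyl group and the good leaving group would lower the barrier, and it thought that the ester group and the moderate nucleophilicity of sulfur would raise it. From that balance the forecaster inferred a value for the barrier.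

Now the calculation. Unless something else is named, an energy here is an electronic energy at B3LYP-D3(BJ)/ma-def2-SVP (with p functions on hydrogen) in a conductor-like polarizable continuum model of acetonitrile, and a barrier is counted from the complex of the two partners; the geometries were optimised in that medium too. The bond figures need a word too: charges are IAO charges and bond orders are Wiberg bond orders in the IAO basis. Watch the atoms S7, C4 and Br6 along the way: at 2% of the stretch of the path in which the bonds change the electronic energy at B3LYP-D3(BJ)/ma-def2-SVP (with p functions on hydrogen) in a conductor-like polarizable continuum model of acetonitrile is 3.4 kcal/mol above the complex of the two partners, with S7-C4 at 2.89 Å (bond order 0.05), C4-Br6 at 2.05 Å (0.88).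

Where does the transition state lie on this stretch? The transition state lies at 49% of the stretch of the path in which the bonds change. On the position of that saddle point, the blind forecast that the transition state would be central holds: the two forming and breaking bonds have made 49% of their change in bond order at the transition state, on average: by that measure (under 40% early, over 60% late) it is central; where it lies on the way, in per cent of the stretch, is another measure.

How high is the pass? The calculation gives a barrier of 19.3 kcal/mol in electronic energy above the complex of the two partners at ωB97M-V/def2-TZVP//B3LYP-D3(BJ)/ma-def2-SVP (with p functions on hydrogen) in a conductor-like polarizable continuum model of acetonitrile. The path's own profile carries a barrier of 12.7 kcal/mol in electronic energy above the complex of the two partners at B3LYP-D3(BJ)/ma-def2-SVP (with p functions on hydrogen) in a conductor-like polarizable continuum model of acetonitrile. The blind forecast of 14.0 kcal/mol for the barrier in electronic energy above the complex of the two partners at B3LYP-D3(BJ)/ma-def2-SVP (with p functions on hydrogen) in a conductor-like polarizable continuum model of acetonitrile came out 1.3 kcal/mol too high, which counts as a hit.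

Do the two bonds change together or one after the other? C4-Br6 is half changed at 44% of the stretch of the path in which the bonds change, and S7-C4 is half changed at 56% of that stretch. The blind forecast that the two bonds would change together along the path has the numbers leaning against it: they put C4-Br6 ahead, though not by enough on every measure for a firm call.

And how many stages does the path run through? The forecast that the path would run in one stage holds: along the path the bonds change in one stage.

Back at S7, C4 and Br6, at 99% of the stretch of the path in which the bonds change the electronic energy at B3LYP-D3(BJ)/ma-def2-SVP (with p functions on hydrogen) in a conductor-like polarizable continuum model of acetonitrile is 0.6 kcal/mol above the complex of the two partners, with S7-C4 at 1.90 Å (bond order 0.89), C4-Br6 at 2.98 Å (0.05). The point at 99% of that stretch is not the path's end: its energy stands 4.0 kcal/mol above the minimum at the product end of the path. The step comes out with a reaction energy of -3.4 kcal/mol in electronic energy between the minima at the two ends of the path at B3LYP-D3(BJ)/ma-def2-SVP (with p functions on hydrogen) in a conductor-like polarizable continuum model of acetonitrile.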